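For the step `CO[C:9](=[CH2:1])[N-:4][N+:2]#[C:6]c1ccccc1F>>CO[C:9]1=[N:4][N:2]=[C:6](c2ccccc2F)[CH2:1]1`, how high is the barrier at each level of theory, and how far does each value lie from the value at the level of the geometry?

One bond has to be made, C6-C1, and as drawn no pair of atoms loses its bond outright. C1 is the methylene end of the reactant, and C6 is the carbon that bears the fluorophenyl group. C9 bears the methoxy group and is doubly bonded to C1 on the left, and C9-C1 drops to a single bond. N4-C9 rises to a double bond. C6-N2 is drawn triple on the left and double on the right. N4 carries the negative formal charge and N2 the positive one in the reactant, and the product as drawn has no formal charges. The new bond closes a five-membered ring of C9, N4, N2, C6 and C1.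

As drawn, from left to right, this step is a 1,5-electrocyclisation of an N-vinyl nitrile imine.

The saddle point and the minima on both sides were optimised at B3LYP-D3(BJ)/def2-SVP, and every other level is a single point on those structures. How high is the barrier at each level? How much energy does the closure release at each? How far does each barrier lie from that of the geometry's own level?

Here the level is B3LYP-D3(BJ)/def2-SVP in the gas phase, energies are told in electronic energy and a barrier is measured from the reactant at its lowest located minimum, save where something else is named. For the closure of C6-C1 the calculation gives a 15.9 kcal/mol barrier in electronic energy above the reactant at its lowest located minimum at B3LYP-D3(BJ)/def2-SVP in the gas phase. Taken in turn, the single points open with a 15.0 kcal/mol barrier in electronic energy above the reactant at its lowest located minimum at B3LYP/6-31G(d)//B3LYP-D3(BJ)/def2-SVP in the gas phase. A further single point, with a change of basis set alone, comes to a 15.2 kcal/mol barrier in electronic energy above the reactant at its lowest located minimum at B3LYP-D3(BJ)/def2-TZVP//B3LYP-D3(BJ)/def2-SVP in the gas phase. The last single point, with a second functional, stands at an 18.1 kcal/mol barrier in electronic energy above the reactant at its lowest located minimum at M06-2X/def2-TZVP//B3LYP-D3(BJ)/def2-SVP in the gas phase.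

Now the step from end to end. The ring closure carries a reaction energy of -45.5 kcal/mol in electronic energy between the reactant and the product, each at its lowest located minimum at B3LYP-D3(BJ)/def2-SVP in the gas phase. The opening single point has a reaction energy of -48.4 kcal/mol in electronic energy between the reactant and the product, each at its lowest located minimum at B3LYP/6-31G(d)//B3LYP-D3(BJ)/def2-SVP in the gas phase. The change of basis set alone comes with a reaction energy of -45.1 kcal/mol in electronic energy between the reactant and the product, each at its lowest located minimum at B3LYP-D3(BJ)/def2-TZVP//B3LYP-D3(BJ)/def2-SVP in the gas phase. The second functional comes with a reaction energy of -50.5 kcal/mol in electronic energy between the reactant and the product, each at its lowest located minimum at M06-2X/def2-TZVP//B3LYP-D3(BJ)/def2-SVP in the gas phase.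

That leaves the distance of each barrier from the geometry's own level. Beginning again with the opening single point, in electronic energy in the gas phase, the change from B3LYP-D3(BJ)/def2-SVP to B3LYP/6-31G(d)//B3LYP-D3(BJ)/def2-SVP moves the barrier, counted from the reactant at its lowest located minimum, by 0.9 kcal/mol: the two values count as about the same. For the change of basis set alone, in electronic energy in the gas phase, the change from B3LYP-D3(BJ)/def2-SVP to B3LYP-D3(BJ)/def2-TZVP//B3LYP-D3(BJ)/def2-SVP moves the barrier, counted from the reactant at its lowest located minimum, by 0.7 kcal/mol: the two values count as about the same. For the second functional, in electronic energy in the gas phase, the change from B3LYP-D3(BJ)/def2-SVP to M06-2X/def2-TZVP//B3LYP-D3(BJ)/def2-SVP raises the barrier, counted from the reactant at its lowest located minimum, by 2.2 kcal/mol.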